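A: Let us begin with what the forecaster had. It saw the reactant `C[O:4][C@H:6](N)[CH2:2][OH:5]`, the product `C[O:4][CH2:2][C@H:6](N)[OH:5]`, the list of bonds that change, the method and the medium. It saw no energy, no length and no geometry of the saddle point.

B: And what do the drawings themselves say?

A: C6 bears the amino group and the methoxy oxygen O4. C2 is a methylene carbon and bears the hydroxyl oxygen O5. In the product the two oxygens have changed places. C6-O4 breaks and C2-O5 breaks. C2-O4 forms and C6-O5 forms. The four reacting atoms make a ring of four at the transition state.

B: How did the forecaster get from there to a barrier?

A: The forecaster pictured both oxygens bridging the two carbons at once. It reasoned that such a double bridging would be costly and would have nothing to offset the cost. It thought the amino group could help C6 somewhat by donating its lone pair as O4 leaves, and it thought that C2 would get no such help. The barrier was expected to be very high, above that of a single shift of one group.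

B: And the look of the transition state?

A: The forecaster reasoned that both sides carry the same groups on the same two carbons, so the two sides should be close in energy. It inferred that an exchange of like bonds with almost no driving force should have a central transition state. For O4 it expected two long partial bonds of similar length, with the forming C2-O4 guessed somewhat longer than the breaking C6-O4.

B: Then the geometry. What are the four distances?

A: The calculation gives 2.16 Å for C6-O5 and 1.88 Å for C2-O4 and 2.16 Å for C6-O4 and 1.92 Å for C2-O5 at the transition state.

B: The two bonds to C6 against the two to C2, then. How do the bonds of O4 compare?

A: On these two: C6-O4 at the transition state, 2.16 Å, is longer than C2-O4, 1.88 Å. The forecaster's guess that C2-O4 would be the longer of the two does not hold.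

B: Lengths are one measure. What of the bond orders?

A: A word on terms: by bond order is meant the Wiberg bond order in the IAO basis, by charge the IAO charge, at B3LYP-D3(BJ)/def2-SVP on the data set's geometries. At C6 the calculation gives C6-O4 with a bond order of 0.21 at the transition state and C6-O5 with a bond order of 0.21. At C2 it gives C2-O4 with a bond order of 0.42 and C2-O5 with a bond order of 0.43.

B: How far has each bond of O4 changed?

A: On the breaking bond: C6-O4 has made 80% of its change in bond order. On the forming one: C2-O4 has made 42% of its change in bond order. Over all four bonds, the four forming and breaking bonds have made 50% of their change in bond order on average.

B: And where does the charge sit?

A: The calculation puts 0.18 e on C6 and -0.04 e on C2, with -0.55 e on O4 and -0.73 e on O5.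

B: Now the energies. Under which convention, and whose are they?

A: Here energies are given in electronic energy at B3LYP-D3/TZVP in the gas phase, unless something else is named, and a barrier is counted from the reactant as the data set optimised it on its own. The saddle point and the energies, at B3LYP-D3/TZVP, come from the RGD1 data set, which assigned the saddle point to this reaction with a trained classifier and reports no path followed from it at a DFT level; ours, on the data set's geometries, are the bond orders and charges, at B3LYP-D3(BJ)/def2-SVP.

B: How high is the climb?

A: The calculation gives a 67.4 kcal/mol barrier in electronic energy at B3LYP-D3/TZVP in the gas phase (above the reactant as the data set optimised it on its own).

B: And the two sides against each other?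

A: The calculation gives a reaction energy in electronic energy at B3LYP-D3/TZVP in the gas phase (between the molecules of the two sides, each as the data set optimised it on its own) that comes to -1.9 kcal/mol. For the way back it gives a reverse barrier of 69.3 kcal/mol in electronic energy at B3LYP-D3/TZVP in the gas phase (above the product as the data set optimised it on its own).

B: Then item by item. The barrier?

A: On the barrier: the blind forecast of 78.0 kcal/mol for the barrier in electronic energy at B3LYP-D3/TZVP in the gas phase (above the reactant as the data set optimised it on its own) lies 10.6 kcal/mol over the calculated value.

B: The position of the transition state?

A: On that point: the blind forecast that the transition state would be central holds: the transition state is central.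

B: The forming bond of O4?

A: On C2-O4: the blind forecast of 2.00 Å for C2-O4 at the transition state is 0.12 Å longer than the calculated value and counts as a hit.

B: And the breaking one?

A: On C6-O4: the forecast of 1.95 Å for C6-O4 is 0.21 Å shorter than the calculated value.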